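`CC(=O)[N-:1][N+:5](C)=[CH2:7].C[Se][CH:8]=[CH2:9]`

The bonds to be made are C7-C8 and N1-C9, in the reaction `CC(=O)[N-:1][N+:5](C)=[CH2:7].C[Se][CH:8]=[CH2:9]>>C[Se][C@H:8]1[CH2:7][N:5](C)[N:1](C(C)=O)[CH2:9]1`, and no bond drawn there has to break outright. As drawn, from left to right, this step is a 1,3-dipolar cycloaddition of an azomethine imine to an alkene.

On the left, the azomethine imine carries an acetyl group on N1, and N1 bears the formal negative charge. N5 bears the formal positive charge and a methyl group, and it is doubly bonded to C7, a methylene end. In the alkene, C8 carries one hydrogen and the methylseleno group, and C9 is a methylene end. On the right, the two molecules have become one neutral molecule, a five-membered ring of two nitrogens and three carbons. The new bond C7-C8 joins the methylene end of the dipole to the alkene carbon that bears selenium. The new bond N1-C9 joins the acylated nitrogen to the methylene end of the alkene. C7-N5 drops to a single bond, and C8-C9 drops to a single bond. N1 and N5 carry no formal charge in the product. C8 is a stereocentre there, drawn in one configuration, with the methylseleno group and one hydrogen on it.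

The energies are electronic, in the gas phase; only the level of the energy changes: the geometries are those of B3LYP-D3(BJ)/def2-SVP; a reaction energy is the difference between the separate, relaxed molecules of the two sides. This step's reaction energy is -46.0 kcal/mol at B3LYP-D3(BJ)/def2-SVP and -47.9 kcal/mol at ωB97M-V/def2-TZVP; the shift is -1.9 kcal/mol. In this class, with 238 steps counted, the same change of level shifts the reaction energy by -1.9 kcal/mol in the median, by -2.9 kcal/mol to -0.7 kcal/mol in eight of ten; this step is among those counted and lies inside that span. For a further step of this class, the estimate of the reaction energy at ωB97M-V/def2-TZVP is the value at B3LYP-D3(BJ)/def2-SVP less 1.9 kcal/mol, with a margin of 1.2 kcal/mol (how far the span above reaches from its median); what the margin covers is the shift's spread among the counted steps, not the error of either level. On this step -46.0 kcal/mol less 1.9 kcal/mol gives -47.9 kcal/mol, which is the value computed at ωB97M-V/def2-TZVP to the tenth.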